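`CC(=O)[CH:2]=[N+:1]=[N-:3].COC[CH:7]=[S:4]`

C2-S4 and N3-C7: those are the two bonds you have to make in `CC(=O)[CH:2]=[N+:1]=[N-:3].COC[CH:7]=[S:4]>>COC[C@@H:7]1[N:3]=[N:1][C@@H:2](C(C)=O)[S:4]1`. The step drawn here, read from left to right, is a 1,3-dipolar cycloaddition of a diazo compound to a thiocarbonyl group. And what do you have to break? No bond is drawn as lost outright, but C2-N1 drops to a single bond, and S4-C7 drops to a single bond. What are the two molecules? In the diazo compound, C2 bears one hydrogen and an acetyl group and is doubly bonded to N1. N1 carries the formal positive charge, and the terminal atom N3 carries the formal negative charge. In the partner, C7 bears one hydrogen and a methoxymethyl group and is doubly bonded to S4. What do you get? You get a neutral five-membered ring of S4, C2, N1, N3 and C7, with a double bond between N1 and N3. C2 now bears S4 as well as its hydrogen and acetyl group, and C7 now bears N3 as well as its hydrogen and methoxymethyl group. On geometries from B3LYP-D3(BJ)/def2-SVP throughout: electronic energies in the gas phase, with barriers from the separated molecules. From B3LYP/def2-SVP to B3LYP-D3(BJ)/def2-SVP this step's barrier goes from 10.7 kcal/mol to 3.0 kcal/mol: by -7.7 kcal/mol. Its class, 47 steps computed alike, has a median of -8.4 kcal/mol for that change, with eight of ten from -9.3 kcal/mol to -6.8 kcal/mol: this step lies inside that span. For a next step of this class computed alike, add the class's median to its barrier at B3LYP/def2-SVP and allow 1.6 kcal/mol either way for the barrier at B3LYP-D3(BJ)/def2-SVP: for eight of ten or more of the counted steps the allowance was enough. By themselves this step's two barriers differ by 7.7 kcal/mol; once the median is added the distance is 0.7 kcal/mol (the sum: 2.3 kcal/mol): within the allowance. The 47 steps counted include this step.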